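Two groups stand at the reacting atoms of the step drawn as `CC[CH:5]=[C:9]=O.CCO[CH:8]=[CH2:6]>>CCO[C@@H:8]1[C@H:5](CC)[C:9](=O)[CH2:6]1`: an ethyl group on C5 and an ethoxy group on C8. The step drawn here, read from left to right, is a [2+2] cycloaddition of a ketene with an alkene to a cyclobutanone.

The ketene is `CC[CH:5]=[C:9]=O`. In it, C9 carries the oxygen atom of the carbonyl group and is doubly bonded to C5, and C5 holds the ethyl group and one hydrogen. The alkene is `CCO[CH:8]=[CH2:6]`. Here C8 holds one hydrogen and the oxygen atom of the ethoxy group, and C6 is a methylene end with two hydrogens. Each molecule brings one pair of doubly bonded carbon atoms to the step: C5 and C9 from the ketene, C6 and C8 from the alkene. The ethyl group and the ethoxy group stand on the two carbon atoms that become bonded to each other; C9 and C6 carry neither group.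

Two bonds form between the molecules. The new bond C5-C8 joins the ethyl-bearing carbon of the ketene to the ethoxy-bearing carbon of the alkene, and the new bond C9-C6 joins the carbonyl carbon to the methylene end. In the same step, C5-C9 drops to a single bond and C6-C8 drops to a single bond. The oxygen atom on C9 stays doubly bonded to it as drawn.

The product, `CCO[C@@H:8]1[C@H:5](CC)[C:9](=O)[CH2:6]1`, contains a new four-membered ring of carbon atoms, in which C9 is now a ring carbonyl carbon between C5 and C6. The neighbouring ring atoms C5 and C8 each bear one hydrogen and their original group, and each is drawn with a defined configuration.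

On geometries from B3LYP-D3(BJ)/def2-SVP throughout: electronic energies in the gas phase, with barriers from the separated molecules. From B3LYP-D3(BJ)/def2-SVP to ωB97M-V/def2-TZVP this step's barrier goes from 13.2 kcal/mol to 17.6 kcal/mol: by +4.4 kcal/mol. Over 87 steps of the class, computed alike, that change has a median of +5.5 kcal/mol; its middle eight tenths run from +4.8 kcal/mol to +6.7 kcal/mol: this step lies under the lower end of that span. Add the class's median to a barrier at B3LYP-D3(BJ)/def2-SVP: in eight of ten or more of these steps the sum lay within 1.2 kcal/mol of the barrier at ωB97M-V/def2-TZVP; on a next step of the class allow for as much. On this step itself 13.2 kcal/mol with the median added gives 18.7 kcal/mol, 1.1 kcal/mol from the 17.6 kcal/mol at ωB97M-V/def2-TZVP: within that allowance; that allowance is the span's longer side: a step can lie beyond the nearer end of the span and within the allowance; taken as it is, the barrier at B3LYP-D3(BJ)/def2-SVP misses that at ωB97M-V/def2-TZVP by 4.4 kcal/mol; this step is itself among the 87 steps counted.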